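The forecaster could see the two drawn structures, the list of bonds that change, and the level and medium of the calculation; no energy, length or bond order was visible. The reactant `[H]/N=C(/C)N[CH2:6][C:8]#[N:2]` carries a cyano group on a methylene carbon, C6, which is also bonded to the nitrogen of an amidine unit. In the product `[H]/N=C(/C)N[CH2:6][N+:2]#[C-:8]` the same methylene carbon is attached to the nitrogen end of the two-atom unit, which is now drawn with a formal positive charge on N2 and a formal negative charge on C8. Two bonds are involved: C6-C8 breaks and C6-N2 forms. The three reacting atoms C6, C8 and N2 make up a ring of three atoms at the transition state.

The forecaster pictured C6 as bridging the cyano unit, partly bonded to both of its ends. It reasoned that the arrangement would look like a cation-like methylene carbon paired with a cyanide-like fragment that pivots. The forecaster argued that the barrier should depend on how well the migrating carbon tolerates positive charge. The neighbouring amidine nitrogen was expected to donate its lone pair to C6, which should bring some relief. The forecaster judged that breaking a strong carbon-carbon single bond while the cyano unit turns would still be costly, and it expected the barrier to stay high. For the geometry, both partial bonds were expected to be stretched to a like extent, and the forming bond was guessed to be the shorter of the two. The forecaster reasoned that nitrogen is the smaller atom. With the migrating carbon over the middle of the fragment, the forecaster concluded that the transition state would be central.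

The geometry comes before the energy. The calculation gives lengths of 2.14 Å for C6-N2 and 2.07 Å for C6-C8 at the transition state, starting from C6-C8 at 1.48 Å at the reactant end of the path and ending with C6-N2 at 1.44 Å at the product end of the path. The guess that the forming bond would be the shorter of the two at the transition state did not hold. On the meaning of the electronic descriptors, charges are IAO charges and bond orders are Wiberg bond orders in the IAO basis, at B3LYP-D3(BJ)/def2-SVP. The saddle point shows a C6-C8 bond order of 0.37 at the transition state and a C6-N2 bond order of 0.27. As for the sequence, along the path C6-C8 changes before C6-N2, and along the path the bonds change in one stage. Averaged over the pair, the two forming and breaking bonds have made 46% of their change in bond order on average at the transition state. The charge on the methylene carbon goes from C6 with a charge of -0.16 e at the reactant end of the path to C6 with a charge of -0.03 e at the transition state.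

For the energies a convention is needed: unless something else is named, an energy here is an electronic energy at M06-2X/def2-TZVP on geometries from B3LYP-D3(BJ)/def2-SVP in the gas phase, and a barrier is counted from the minimum at the reactant end of the path. The calculation gives a barrier of 50.5 kcal/mol in electronic energy above the minimum at the reactant end of the path at M06-2X/def2-TZVP//B3LYP-D3(BJ)/def2-SVP in the gas phase. It also gives a reaction energy of 16.9 kcal/mol in electronic energy between the minima at the two ends of the path at M06-2X/def2-TZVP//B3LYP-D3(BJ)/def2-SVP in the gas phase.

On the barrier: the blind forecast of 55.0 kcal/mol for the barrier in electronic energy above the minimum at the reactant end of the path at M06-2X/def2-TZVP//B3LYP-D3(BJ)/def2-SVP in the gas phase came out 4.5 kcal/mol too high. On the forming bond: the blind forecast of 1.88 Å for C6-N2 at the transition state came out 0.26 Å too short. On the breaking bond: the forecast of 1.92 Å for C6-C8 came out 0.15 Å too short, which counts as a hit. On the position of the saddle point: the blind forecast that the transition state would be central holds: this is a central transition state.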